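Look at what sits on the reacting atoms in `CO[C:3](OC)=[C:9]=O.C[C:1]#[CH:6]>>CO[C:3]1(OC)[C:9](=O)[CH:6]=[C:1]1C`: you find two methoxy groups on C3 and a methyl group on C1, while C6 carries a hydrogen and C9 a doubly bonded oxygen. As drawn, from left to right, this step is a [2+2] cycloaddition of a ketene with an alkyne to a cyclobutenone. What are the molecules? On the left stands the ketene `CO[C:3](=[C:9]=O)OC`, whose central carbon C9 is double-bonded both to C3 and to its oxygen. Beside it stands the alkyne `[CH:6]#[C:1]C`, a terminal one, with C1 and C6 joined by a triple bond. On the right you have one molecule, the cyclobutenone `CO[C:3]1(OC)[C:9](=O)[CH:6]=[C:1]1C`. Which bonds are new? Two bonds form: C3-C1 joins the ketene carbon bearing the methoxy groups to the alkyne carbon bearing the methyl group, and C9-C6 joins the central ketene carbon to the alkyne carbon bearing the hydrogen. These two close a four-membered ring of C3, C9, C6 and C1. And what is gone? The double bond C3-C9 drops to a single bond, and C6-C1, a triple bond on the left, stands as the ring's double bond on the right. What has become of the ketene carbons? On the right C3 carries four single bonds, and C9 is a ring ketone carbon. For both reaction energies the reactant side's energy is taken off the product side's: a difference between the separate, relaxed molecules of the two sides; the level is B3LYP-D3(BJ)/def2-SVP in the gas phase, for geometries and harmonic frequencies too; throughout this class two molecules become one. This step's reaction energy is -61.2 kcal/mol in electronic energy and -57.1 kcal/mol with zero-point energy: a correction of +4.1 kcal/mol. Every vibration keeps some energy even at absolute zero, its zero-point energy; where two molecules join, part of their translation and rotation turns into new vibrations, which add to the product side's zero-point energy. Over 22,029 computed steps of every class in which two molecules become one (up to 28 non-hydrogen atoms), the corrections centre on a median of +4.5 kcal/mol, with four in five between +3.4 kcal/mol and +5.6 kcal/mol; so a step of no known class is estimated by its electronic reaction energy plus 4.5 kcal/mol, with 1.1 kcal/mol as the margin. That margin comes from the classes counted, most of them cycloadditions, and holds less often outside them. In this class by itself 76 steps are counted: a median correction of +4.0 kcal/mol, with four in five from +3.5 kcal/mol to +5.2 kcal/mol; this step's own correction lies inside that range. With the class known, add 4.0 kcal/mol to a further step's electronic reaction energy to get the one with zero-point energy, with a margin of 1.2 kcal/mol, that range's farthest reach from its median; the margins told here describe the correction's spread, not the reaction energy's accuracy. Worked on this step, the rule by the count of molecules gives -56.7 kcal/mol; computed: -57.1 kcal/mol; 0.4 kcal/mol apart, inside the count's margin of 1.1 kcal/mol. Worked with the class's median, -61.2 kcal/mol plus 4.0 kcal/mol comes to -57.2 kcal/mol, 0.1 kcal/mol from the computed -57.1 kcal/mol, inside the class's margin of 1.2 kcal/mol; on this step the class's rule is the closer of the two.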